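Which groups sit on the reacting atoms of `[CH:6]#[N+:7][CH2-:5].COC(=O)c1ccc([C:1]#[CH:4])cc1>>COC(=O)c1ccc([C:1]2=[CH:4][CH2:5][N:7]=[CH:6]2)cc1`?

The step drawn here, read from left to right, is a 1,3-dipolar cycloaddition of a nitrile ylide to an alkyne.

What does the ylide `[CH:6]#[N+:7][CH2-:5]` carry? Its heavy atoms form a chain of three, C6, N7 and C5, with the nitrogen in the middle. C6 bears one hydrogen and a triple bond to the nitrogen. N7 carries the formal positive charge. C5 bears two hydrogens and the formal negative charge.

What does the alkyne `COC(=O)c1ccc([C:1]#[CH:4])cc1` carry? C4 bears one hydrogen. C1 bears a benzene ring, and the para position of that ring holds a methyl ester group. The two alkyne carbons therefore differ as drawn: one has a hydrogen, the other an aryl group.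

Which new bonds join the two molecules? Two bonds form. C6-C1 forms between the hydrogen-bearing end of the ylide and the aryl-bearing alkyne carbon. C5-C4 forms between the methylene end of the ylide and the hydrogen-bearing alkyne carbon.

What does the product `COC(=O)c1ccc([C:1]2=[CH:4][CH2:5][N:7]=[CH:6]2)cc1` contain? It holds a five-membered ring, whose members in sequence are C1, C4, C5, N7 and C6. C1-C4 is a triple bond in the alkyne and a double bond in the product. C6 has a double bond to the nitrogen in the product, and neither N7 nor C5 carries a formal charge there.

No structure was relaxed in a solvent model: each such model acts on the gas-phase geometries as they are; all barriers rest on electronic energies from B3LYP-D3(BJ)/def2-SVP; barriers are heights above the separated molecules.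

This step's barrier is 6.0 kcal/mol in the gas phase and 6.8 kcal/mol in a conductor-like polarizable continuum model of toluene: a change of +0.8 kcal/mol.

Taking the 305 counted steps of the class together, the shift of the barrier has +1.0 kcal/mol as its median and +0.6 kcal/mol to +1.4 kcal/mol as the span of eight in ten; this step, itself counted, lies within that span.

As for a further step of this class, add 1.0 kcal/mol to its barrier in the gas phase to estimate the one in the conductor-like model of toluene; the margin on that is 0.4 kcal/mol (so far does the span reach from its median); what the margin covers is the shift's spread among the counted steps, not a model's error.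

With this step's own numbers the rule reads 6.0 kcal/mol plus 1.0 kcal/mol, or 7.0 kcal/mol; in the conductor-like model of toluene the calculation finds 6.8 kcal/mol, a distance of 0.2 kcal/mol, inside the margin; had nothing been added, 0.8 kcal/mol would lie between the two.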